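Student: Which bonds have to be made and broken in `CCC[C:1]#[N+:4][S-:7].c1csc([CH:5]=[CH2:9])n1>>CCC[C:1]1=[N:4][S:7][CH2:9][C@@H:5]1c1nccs1`?

Tutor: Two bonds have to be made, C1-C5 and S7-C9. The breaking is partial: C5-C9 drops to a single bond, and C1-N4, drawn triple on the left, is drawn double on the right.

The step drawn here, read from left to right, is a 1,3-dipolar cycloaddition of a nitrile sulfide to an alkene.

On the left, `CCC[C:1]#[N+:4][S-:7]` is a chain of three atoms, C1, N4 and S7, with a positive formal charge on N4 and a negative formal charge on S7, and C1 carries a propyl group. Its partner `c1csc([CH:5]=[CH2:9])n1` is a thiazole ring with a vinyl group on the ring carbon between sulfur and nitrogen. In that vinyl group, C5 is the carbon attached to the ring and bears one hydrogen, and C9 is the methylene end.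

On the right, `CCC[C:1]1=[N:4][S:7][CH2:9][C@@H:5]1c1nccs1` contains a new five-membered ring. Its atoms run C1, N4, S7, C9, C5. C1 bears the propyl group, while C5 bears the thiazole ring and one hydrogen and is drawn as a stereocentre with one configuration. The product is drawn with formal charges on neither N4 nor S7.

Reaction energies are differences between the separate, relaxed molecules of the two sides; only the level of the energy changes: the geometries are those of B3LYP-D3(BJ)/def2-SVP; the energies are electronic, in the gas phase.

From M06-2X/def2-TZVP to ωB97M-V/def2-TZVP this step's reaction energy goes from -42.8 kcal/mol to -49.2 kcal/mol, a shift of -6.4 kcal/mol.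

Within the class, over 792 counted steps, the median shift is -6.0 kcal/mol, with eight of ten between -6.6 kcal/mol and -5.3 kcal/mol; this step is among those counted and lies inside that span.

As to a further step of the class, the class's rule gives its reaction energy at ωB97M-V/def2-TZVP as the one at M06-2X/def2-TZVP less 6.0 kcal/mol, give or take 0.7 kcal/mol, as far as that span reaches from the median; the margin tells how well the one level can stand in for the other in this class, not how accurate either is.

Applied to this step, the rule turns -42.8 kcal/mol into -48.8 kcal/mol (less 6.0 kcal/mol), where ωB97M-V/def2-TZVP gives -49.2 kcal/mol; 0.4 kcal/mol apart, inside the margin.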